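What happens to the atoms of this ring in this step, and how high is its barrier in each of two kinds of calculation?

Start with the groups on the reacting atoms in `CN(C)C(=O)[C@@:2]1(C(F)(F)F)[CH2:7][C:1](=O)[O:5]1>>CN(C)C(=O)[C:2](C(F)(F)F)=[CH2:7].O=[C:1]=[O:5]`. C2 carries a trifluoromethyl group and a dimethylamide group, C7 is a methylene carbon with two hydrogens, and C1 is a carbonyl carbon.

The step drawn here, read from left to right, is a loss of carbon dioxide from a beta-lactone ([2+2] cycloreversion to an alkene).

Now take the reactant slowly. It holds a four-membered ring of three carbons and one oxygen, running C2, C7, C1, O5 and back to C2. O5 links the carbonyl carbon C1 to C2, and C7 links C2 to C1. C1 bears its carbonyl oxygen outside the ring, and O5 is the ester oxygen inside it. C2 is a stereocentre with four different neighbours: O5, C7, the carbon of the trifluoromethyl group and the carbonyl carbon of the dimethylamide group. That amide is joined to C2 through its carbonyl carbon, and its nitrogen bears two methyl groups. No bond inside either group stands among the changes.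

The changes all lie in the ring. Two bonds break, C7-C1 and C2-O5. Of the two ring bonds that remain, C7-C2 rises to a double bond and O5-C1 rises to a double bond. The alkene `[CH2:7]=[C:2](C(=O)N(C)C)C(F)(F)F` has C2 bearing the trifluoromethyl and dimethylamide groups, and C7 as a terminal methylene with its two hydrogens. In the second product, `O=[C:1]=[O:5]`, C1 stands between two doubly bonded oxygens, one of them O5.

Counted from the reactant at its lowest located minimum: electronic energies, gas phase, geometries from B3LYP-D3(BJ)/def2-SVP throughout.

The barrier of this step: 52.6 kcal/mol at M06-2X/def2-TZVP; 51.0 kcal/mol at ωB97M-V/def2-TZVP; the move, -1.6 kcal/mol.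

Its class, 166 steps computed alike, has a median of -0.6 kcal/mol for that change, with eight of ten from -1.2 kcal/mol to 0.0 kcal/mol: this step lies under the lower end of that span.

The barrier at M06-2X/def2-TZVP with the class's median added came within 0.6 kcal/mol of the barrier at ωB97M-V/def2-TZVP in eight of ten or more of these steps: allow for as much on a next step of the class.

For this step the sum did not come within the allowance: 52.0 kcal/mol, 1.0 kcal/mol from its barrier at ωB97M-V/def2-TZVP.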